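A: Start with what is drawn: `c1ccc(C)c(-n2c([nH]c3c2[n:6]cnc3-c2c(C)cccc2)=O)c1C.[CH3:7][Br:1]>>c1c(C)c(ccc1)-c1nc[n+:6]([CH3:7])c2n(c([nH]c12)=O)-c1c(C)cccc1C.[Br-:1]`. N6 is a ring nitrogen of the substrate. Its neighbours are a ring carbon bearing hydrogen and a ring-fusion carbon. That fusion carbon carries the ring nitrogen with the dimethylphenyl group. C7 is the methyl carbon of the bromomethane, and Br1 sits on it.

B: Which bonds change?

A: N6-C7 forms and C7-Br1 breaks. In the products N6 bears a positive charge and Br1 is a bromide anion. As drawn, the step is a substitution of halide by a pyridine-type nitrogen.

B: What would one expect from these structures?

A: The forecaster reasoned that only the attraction within the ion pair would stabilise the separated charges. It thought N6 a modest nucleophile in an electron-poor ring. The forecaster argued that the fused cyclic urea should offset part of that through its ring nitrogen. The forecaster expected a barrier above that of a simple pyridine because of the weaker nucleophile.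

B: And the geometry of the transition state?

A: The forecaster pictured a late transition state. The carbon-bromine bond should be stretched beyond its normal length. The forming N6-C7 bond should be fairly advanced and should remain longer than the final bond.

B: What does the optimised saddle point have?

A: The saddle point shows lengths of 1.90 Å for N6-C7 and 2.51 Å for C7-Br1 at the saddle. For comparison, the calculation returns a C7-Br1 length of 1.94 Å in the path's first minimum and N6-C7 at 1.49 Å in the path's last minimum. On the forming bond, the blind forecast of 2.02 Å for N6-C7 at the transition state is 0.12 Å longer than the calculated value. The guess of 2.52 Å for C7-Br1 is 0.01 Å longer than the calculated value. The charges and the Wiberg bond orders are those of GFN2-xTB. The computed saddle point has N6-C7 with a bond order of 0.40 at the transition state and C7-Br1 with a bond order of 0.53.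

B: Which partner gives electrons?

A: The substrate has given up charge at the transition state, and the bromomethane has taken up charge at the transition state.

B: How high does the barrier lie?

A: Behind both energies and geometries stands the neural network potential OrbMol v2. Gas-phase free energy (1 atm, 298 K, Grimme's treatment of low modes) is meant, counted from the complex of both partners, except where stated. The climb comes out as a 36.2 kcal/mol barrier. The blind guess of 31.0 kcal/mol for the barrier lies 5.2 kcal/mol under the calculated value. The path started from one initial conformer. The potential approximates ωB97M-V/def2-TZVPD.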